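The forecaster began from one drawn step, `C[C:8](=O)[O:3]/[CH:2]=[N:1]/c1ccc(C#N)cc1>>C[C:8](=O)[N:1](c1ccc(C#N)cc1)[CH:2]=[O:3]`. The forecaster reasoned that an acetyl group would have to migrate within a single molecule.

The structures show what must change. In the reactant, C8, the carbonyl carbon of the acetyl group, is bonded to O3. O3 is bonded to C2, and C2 is joined by a double bond to N1, which carries the aryl ring with its cyano group. In the product, C8 sits on N1, and O3 is the doubly bonded oxygen of a formyl group at C2. So N1-C8 forms and O3-C8 breaks, while C2-O3 rises to a double bond and C2-N1 drops to a single bond. The step drawn here, read from left to right, is a Mumm rearrangement.

Because only C2 separates N1 from O3, the forecaster reasoned that the acetyl group would pass through a cyclic arrangement with N1, C2, O3 and C8 all bonded at once. The forecaster pictured the nitrogen lone pair attacking C8 with the carbonyl oxygen on C8 taking up negative charge. Such a cyclic arrangement was thought to be costly, and the nitrogen would have to approach C8 at an awkward angle. The cyano group was thought to draw electron density from the ring and from N1; that should make the nitrogen a weaker nucleophile and should raise the barrier somewhat. The forecaster judged that these effects would settle the height of the barrier, and it inferred a single value.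

For the geometry, both partial bonds to C8 should be long at the transition state. The forecaster expected N1-C8 to be somewhat longer than O3-C8, and it reasoned that the oxygen-carbon bond would still be largely intact once the nitrogen had begun to bond. Both bonds should stand at a like stage of change, so the forecaster judged that the transition state would be central.

The calculation locates a saddle point for this step, with a single imaginary frequency of 338i cm-1. Barriers are counted from the reactant at its lowest located minimum; unless something else is named they are given in electronic energy, in the gas phase, at ωB97M-V/def2-TZVP//B3LYP-D3(BJ)/def2-SVP. Across the step as a whole the calculation yields a -14.3 kcal/mol reaction energy in electronic energy between the separate, relaxed molecules of the two sides at ωB97M-V/def2-TZVP//B3LYP-D3(BJ)/def2-SVP in the gas phase. For the transition state it gives a barrier in electronic energy above the reactant at its lowest located minimum at ωB97M-V/def2-TZVP//B3LYP-D3(BJ)/def2-SVP in the gas phase that comes to 21.1 kcal/mol. The blind forecast of 32.0 kcal/mol for the barrier in electronic energy above the reactant at its lowest located minimum at ωB97M-V/def2-TZVP//B3LYP-D3(BJ)/def2-SVP in the gas phase came out 10.9 kcal/mol too high.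

Now the geometry of the bonds at C8. The optimised product carries N1-C8 measuring 1.43 Å at the product end of the path. The saddle point has N1-C8 measuring 1.95 Å at the transition state. The forecast of 1.95 Å for N1-C8 came out exactly right, which counts as a hit. The other bond starts as O3-C8 measuring 1.41 Å at the reactant end of the path, and the saddle point has O3-C8 measuring 1.84 Å at the transition state. The forecast of 1.80 Å for O3-C8 came out 0.04 Å too short, which counts as a hit.

Lengths alone leave the electronic side of the step open. By bond order is meant the Wiberg bond order in the IAO basis, by charge the IAO charge, at B3LYP-D3(BJ)/def2-SVP. At the acetyl carbon the computed structure has N1-C8 with a bond order of 0.38 at the transition state and O3-C8 with a bond order of 0.41. Around C2 it has C2-O3 with a bond order of 1.40 and C2-N1 with a bond order of 1.49. Between the two points the oxygen that departs from C8 shows -0.31 e on O3 at the reactant end of the path set against -0.41 e on O3 at the transition state.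

The motion across the saddle point can be divided between the two bonds. N1-C8 makes up 34% of the stretching of the two forming and breaking bonds in the imaginary mode, and O3-C8 makes up 66% of the stretching of the two forming and breaking bonds in the imaginary mode. In terms of bond order, N1-C8 has made 36% of its change in bond order at the transition state, and O3-C8 has made 56% of its change in bond order. By this measure O3-C8 is less intact than the forecaster expected, and it is ahead of N1-C8 rather than at the like stage that was forecast. The two forming and breaking bonds have made 46% of their change in bond order on average. On the position of the saddle point along the path, the blind forecast that the transition state would be central holds: the transition state is central.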